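`C[C:7](=O)[NH2:1].N[CH:9](N)O>>C[C:7](=O)[C:9](N)(N)O.[NH3:1]`

Acetamide meets a carbon that holds two amino groups, a hydroxyl group and one hydrogen. As drawn, C9-C7 and H9-N1 form, while C9-H9 and C7-N1 break, and ammonia leaves. Is the carbon of the diamino alcohol, the one that swaps its hydrogen for the acetyl group, most negative at the transition state of the three places?

The reacting atoms close a ring of four atoms at the transition state. In the calculation, where the path begins and where it ends, the molecules lie side by side in one complex.

In e, and in the order reactant end of the path, transition state, product end, the named atoms bear these IAO charges, at B3LYP-D3(BJ)/def2-SVP: C9 0.29, 0.15, 0.37; H9 0.11, 0.29, 0.24; N1 -0.47, -0.47, -0.71; C7 0.45, 0.41, 0.37.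

C9 is the central carbon of the diamino alcohol, with two nitrogens and one oxygen as its neighbours; of the three places it is at the transition state that C9 is most negative: by 0.14 e against the reactant end of the path, by 0.22 e against the product end. H9 is the only hydrogen on that carbon, and it ends on the amide nitrogen N1; on the way to the transition state H9 has become more positive by 0.18 e: the largest such shift among the named atoms.

Again reactant end, transition state, product end of the path: the Wiberg orders (IAO basis, at B3LYP-D3(BJ)/def2-SVP) of the bonds that change: C9-C7 0.00, 0.28, 0.88; H9-N1 0.00, 0.53, 0.90; C9-H9 0.91, 0.23, 0.00; C7-N1 1.24, 0.77, 0.00.

C9-H9 is the carbon-hydrogen bond of the diamino alcohol, and C9-C7 joins that carbon to the carbonyl carbon of the acetyl group; among the bonds that form or break the one furthest along at the transition state is C9-H9, which breaks, at 75% of its change in bond order; the one least far along is C9-C7, which forms, at 32%.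

The transition state has a single imaginary frequency of 1535i cm-1; of the stretching of the four forming and breaking bonds in that mode C9-H9 makes up the largest share, 64%.

Added up over the changing bonds that end at one atom, the Wiberg orders at the reactant end of the path, at the transition state and at the product end come to: C9 (C9-C7 and C9-H9): 0.91, 0.51, 0.88, lowest at the transition state; H9 (H9-N1 and C9-H9): 0.91, 0.76, 0.90, lowest at the transition state.

Lowest at the transition state, by 0.10 or more against both ends, in 95, neither lowest nor highest by that much in 5, highest in 0: that is how the sum of the orders of an atom's changing bonds stands in every 100 named atoms, in the steps computed for this set as this one was, that have two or more such bonds and are more negative at the transition state than at either end of the path; C9 is among the 95 with the lowest sum at the transition state.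

For this swap of the amide nitrogen against C9 at the carbonyl carbon C7, the calculation gives a 78.8 kcal/mol barrier in electronic energy above the separated molecules at ωB97M-V/def2-TZVP//B3LYP-D3(BJ)/def2-SVP in the gas phase.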